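`O=[C:1]1[CH2:4][CH:8]=[CH:7][C@H:9](c2ccco2)[O:2]1`

Two bonds have to break: C4-C1, which joins the ring methylene carbon to the carbonyl carbon, and C9-O2, which joins the carbon bearing the furan ring to the ring oxygen. No bond has to be made between atoms that start apart; the making takes place within bonds already present. C4-C8 rises to a double bond, C7-C9 rises to a double bond and O2-C1 rises to a double bond, while C8-C7 drops to a single bond. The reactant `O=[C:1]1[CH2:4][CH:8]=[CH:7][C@H:9](c2ccco2)[O:2]1` is a six-membered ring of C1, O2, C9, C7, C8 and C4, with a carbonyl oxygen on C1 and the furan ring on C9. Its only carbon-carbon double bond within the ring lies between C8 and C7. Cutting the ring at C4-C1 and C9-O2 releases C1 with its two oxygens as carbon dioxide and leaves the four-carbon chain of C4, C8, C7 and C9 as the diene `[CH2:4]=[CH:8]/[CH:7]=[CH:9]\c1ccco1`, with the furan ring at the C9 end. The step drawn here, read from left to right, is a retro-hetero-Diels-Alder loss of carbon dioxide from a 3,6-dihydro-2-pyranone to a diene.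

The saddle point of this step and the minima on both sides were optimised at B3LYP-D3(BJ)/def2-SVP, and every other level named here is a single point on those geometries. How high is the barrier, and what energy separates the two sides? How far do these two quantities differ from one level to another? What follows is electronic energy at B3LYP-D3(BJ)/def2-SVP in the gas phase wherever nothing else is named, with each barrier counted from the reactant at its lowest located minimum. The calculation finds a barrier in electronic energy above the reactant at its lowest located minimum at B3LYP-D3(BJ)/def2-SVP in the gas phase that comes to 35.7 kcal/mol. The overall step comes out with a reaction energy in electronic energy between the separate, relaxed molecules of the two sides at B3LYP-D3(BJ)/def2-SVP in the gas phase that comes to -5.0 kcal/mol.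

The geometries stay as they are from here on; only the level at which their energies are taken changes. Each level brings three answers: the barrier, the reaction energy and the shift of the barrier against the level of the geometry. The next two levels share one functional and take two different basis sets. The first of the pair returns a barrier in electronic energy above the reactant at its lowest located minimum at M06-2X/6-311+G(d,p)//B3LYP-D3(BJ)/def2-SVP in the gas phase that comes to 44.2 kcal/mol. For the overall step it yields a reaction energy in electronic energy between the separate, relaxed molecules of the two sides at M06-2X/6-311+G(d,p)//B3LYP-D3(BJ)/def2-SVP in the gas phase that comes to -2.3 kcal/mol. Set against B3LYP-D3(BJ)/def2-SVP, M06-2X/6-311+G(d,p)//B3LYP-D3(BJ)/def2-SVP raises the barrier, counted from the reactant at its lowest located minimum, by 8.5 kcal/mol, both in electronic energy in the gas phase. The second of the pair arrives at a barrier in electronic energy above the reactant at its lowest located minimum at M06-2X/def2-TZVP//B3LYP-D3(BJ)/def2-SVP in the gas phase that comes to 45.1 kcal/mol. Its figure for the overall step is a reaction energy in electronic energy between the separate, relaxed molecules of the two sides at M06-2X/def2-TZVP//B3LYP-D3(BJ)/def2-SVP in the gas phase that comes to -3.0 kcal/mol. Set against B3LYP-D3(BJ)/def2-SVP, M06-2X/def2-TZVP//B3LYP-D3(BJ)/def2-SVP raises the barrier, counted from the reactant at its lowest located minimum, by 9.4 kcal/mol, both in electronic energy in the gas phase.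

A further functional closes the series and keeps the basis set of the preceding level. What does it give for the same saddle point? The calculation arrives at a barrier in electronic energy above the reactant at its lowest located minimum at ωB97X-D/def2-TZVP//B3LYP-D3(BJ)/def2-SVP in the gas phase that comes to 42.2 kcal/mol. The overall step is assigned a reaction energy in electronic energy between the separate, relaxed molecules of the two sides at ωB97X-D/def2-TZVP//B3LYP-D3(BJ)/def2-SVP in the gas phase that comes to -4.6 kcal/mol. Set against B3LYP-D3(BJ)/def2-SVP, ωB97X-D/def2-TZVP//B3LYP-D3(BJ)/def2-SVP raises the barrier, counted from the reactant at its lowest located minimum, by 6.4 kcal/mol, both in electronic energy in the gas phase.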